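`COc1ccc([N@@+:3](C)([CH2:9][C:5]#[CH:1])[O-:2])cc1`

C1-O2 has to form and C9-N3 has to break in `COc1ccc([N@@+:3](C)([CH2:9][C:5]#[CH:1])[O-:2])cc1>>COc1ccc([N:3](C)[O:2][CH:1]=[C:5]=[CH2:9])cc1`. The step drawn here, read from left to right, is a [2,3] shift of propargylamine N-oxides to O-allenyl hydroxylamines.

What sits on the reacting atoms? N3 bears a formal positive charge and O2 a formal negative one. N3 also carries a methyl group and an aromatic ring with a methoxy group, and neither of these is touched in the drawing. C9 is a methylene carbon joined to C5, and C1 is the alkyne end with its hydrogen. O2 stays on N3 throughout, and both formal charges are gone in the product.

What else has to change in the carbon chain? As drawn, C1-C5 goes from triple to double, and C5-C9 rises to a double bond. The three carbons end as an allene, now attached through C1 to O2.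

How long are the two reacting bonds on the way across? The bond that breaks starts as C9-N3 measuring 1.53 Å at the reactant end of the path, and the bond that forms ends as C1-O2 measuring 1.38 Å at the product end of the path. Between these two ends lies the saddle point, with lengths of 2.51 Å for C1-O2 and 2.09 Å for C9-N3 at the transition state.

Which of the two has come further? The bond orders are of Wiberg's kind, in the IAO basis and the charges are IAO charges, at B3LYP-D3(BJ)/def2-SVP. At the transition state, C9-N3 is further along than C1-O2. In figures, C9-N3 has covered 54% of the way to its product bond order at the transition state, while C1-O2 has covered 15% of the way to its product bond order.

Where does the saddle point lie between the two ends? The saddle point is early, and the two forming and breaking bonds have made 34% of their change in bond order on average at the transition state.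

And the carbon chain at this point? The optimised structure has C5-C9 with a bond order of 1.32 and C1-C5 with a bond order of 2.61.

How does the charge shift on the atoms at either end of the breaking bond, and on the oxygen? O2 starts with a charge of -0.69 e on O2 at the reactant end of the path and reaches a charge of -0.48 e on O2 at the transition state. C9 starts with a charge of -0.16 e on C9 at the reactant end of the path and reaches a charge of -0.28 e on C9 at the transition state. N3 starts with a charge of 0.29 e on N3 at the reactant end of the path and reaches a charge of 0.23 e on N3 at the transition state.

How high is the climb to this structure? The level is ωB97M-V/def2-TZVP//B3LYP-D3(BJ)/def2-SVP in the gas phase and the energies are given in electronic energy with zero-point energy, unless something else is named; a barrier is counted from the minimum at the reactant end of the path. The calculation finds a barrier above the minimum at the reactant end of the path, in electronic energy with zero-point energy at ωB97M-V/def2-TZVP//B3LYP-D3(BJ)/def2-SVP in the gas phase that comes to 20.4 kcal/mol.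

Where does the step end, with the allene on O2 and the formal charges gone? For the step as a whole, the computed result is a reaction energy of -16.4 kcal/mol between the minima at the two ends of the path, in electronic energy with zero-point energy at ωB97M-V/def2-TZVP//B3LYP-D3(BJ)/def2-SVP in the gas phase.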